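A: The step as drawn: `c1cc2c(cc1)[cH:6][c:8](NC(=O)c1cc(-c3cc(OC)c(OC)cc3)nc3ccccc31)cc2.[CH3:9]>>c12c(cccc2)nc(cc1C(=O)N[C:8]1=CC=C2C=CC=C[C]2[C@H:6]1[CH3:9])-c1ccc(OC)c(c1)OC`. The substrate carries a fused pair of six-membered carbon rings. C6 is a ring carbon bearing one hydrogen. Its neighbour C8 bears the amide nitrogen. The carbonyl carbon of that amide sits on a nitrogen-bearing fused ring system, which in turn carries a benzene ring with two methoxy groups.

B: And the radical?

A: Its carbon is C9. As drawn, the step is an attack of a small carbon radical at a carbon of a six-membered aromatic ring.

B: What has to change?

A: C6-C9 forms. C8-C6 drops to a single bond. In the product C6 keeps its hydrogen, and C8 is drawn with a double bond to its other ring neighbour. The unpaired electron is drawn on the ring-fusion carbon next to C6.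

B: Two questions, then. How close are C6 and C9 at the transition state, and how far has C8-C6 changed there?

A: The optimised structure shows C6-C9 at 2.27 Å at the transition state, beside C8-C6 of length 1.40 Å at the saddle.

B: What do the two sides show for those bonds?

A: For C8-C6 the neighbouring pictures give C8-C6 at 1.37 Å at the reactant end and a C8-C6 distance of 1.50 Å at the product end. The new bond C6-C9 stands at a C6-C9 distance of 1.54 Å in the path's last minimum.

B: What is the barrier?

A: A note on the energies: values are gas-phase electronic energy, measured from the separated molecules. Energies and geometries were obtained with a neural network potential named OrbMol v2. Computed, this step has a barrier of 6.1 kcal/mol. The barrier comes from one initial conformer.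

B: And the balance of the two sides?

A: The calculation finds a reaction energy of -26.6 kcal/mol between the separated, relaxed molecules of both sides. The potential approximates ωB97M-V in def2-TZVPD. To agree with DFT on steps of this kind, the energy of the separated reactants was raised by four tenths of a kcal/mol.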